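`CO[C:6]1=[C:8](C)[C@H:9]2[CH:1]=[C:4](C(F)(F)F)[C@@H:2]1[C:5](=O)[O:10]2>>O=[C:5]=[O:10].CO[c:6]1[cH:2][c:4](C(F)(F)F)[cH:1][cH:9][c:8]1C`

`CO[C:6]1=[C:8](C)[C@H:9]2[CH:1]=[C:4](C)[C@@H:2]1[C:5](=O)[O:10]2>>CO[c:6]1[cH:2][c:4](C)[cH:1][cH:9][c:8]1C.O=[C:5]=[O:10]`

The two reactions shown share their class: either one, taken from left to right as drawn, is a retro-Diels-Alder loss of carbon dioxide from the bicyclic adduct of a 2-pyrone and an alkyne.

The trifluoromethyl member and the methyl member are built alike: the same labelled atoms, the same bridge, and carbon dioxide on the right in each. On the left of each stands one molecule, a six-membered carbon ring running C2, C4, C1, C9, C8, C6 and back to C2. A lactone bridge of C5 and O10 spans that ring from C2 to C9, with C5 as the carbonyl carbon. The ring holds two double bonds, C4-C1 and C6-C8. On the right of each stand two molecules: carbon dioxide, which holds C5 and O10, and a benzene ring made of the six ring carbons.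

Two bonds are gone on the right, C2-C5 and C9-O10. The right-hand side has no new pair of bonded atoms. O10-C5 rises to a double bond. C2-C4, C2-C6, C1-C9 and C9-C8, single on the left, gain double-bond character in the benzene ring, and C4-C1 and C6-C8 become ring bonds of that benzene.

The one group that changes stands on C4: trifluoromethyl in the trifluoromethyl member, methyl in the methyl member. On the left, C4 is an end of C2-C4 and of C4-C1, and it is bonded directly to C2, an end of the broken C2-C5. C4 lies two bonds from C9, through C1. On the right, the group stands on the benzene ring at C4, between C2 and C1.

The level B3LYP-D3(BJ)/def2-SVP and the gas phase are common to the four reaction energies; a reaction energy is, for both members, the difference between the separate, relaxed molecules of the two sides, left-hand side subtracted from right-hand side; structures are not part of the comparison: reactants and products are those of B3LYP-D3(BJ)/def2-SVP, and so are the harmonic frequencies; which member has the lower, that is the more negative, reaction energy is said only for differences above 1.0 kcal/mol; in the free energies the temperature is 298.15 K and each molecule is an ideal gas at 1 atm; both reactions split one molecule into two; the entropy gained with the new free motion enters only the free energy, with a minus sign.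

The trifluoromethyl member has a reaction energy of -48.9 kcal/mol in electronic energy, the methyl member one of -47.0 kcal/mol: the trifluoromethyl member is lower in reaction energy by 1.9 kcal/mol.

In free energy, -62.5 kcal/mol is computed as the reaction energy of the trifluoromethyl member, -60.4 kcal/mol as that of the methyl member; the two differ by 2.1 kcal/mol, with the trifluoromethyl member the lower.

On paper, the methyl member's reaction forwards and the trifluoromethyl member's backwards add up to an exchange, whose energy is the methyl member's reaction energy less the trifluoromethyl member's.

From electronic energy to free energy, -13.6 kcal/mol is the shift of the trifluoromethyl member's reaction energy and -13.4 kcal/mol that of the methyl member's; the difference between the two changes by 0.2 kcal/mol, from +1.9 kcal/mol to +2.1 kcal/mol.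

From 245 reactions of this class 326 pairs were formed and counted: a pair's difference changes by a median of 0.4 kcal/mol, against 13.4 kcal/mol for a reaction energy alone, both as sizes; in eight pairs out of ten the change is 0.8 kcal/mol or less; for the 247 pairs that can be ranked in electronic energy, the ranking in free energy is the same in 213, reversed in none and too close to call in 34; this pair was itself counted.

Given a further pair from this class, carry the difference in electronic energy over unchanged; eight times out of ten the difference in free energy lies within 0.8 kcal/mol of that; the lower member stays the lower in 213 of 247 pairs that can be ranked; single reaction energies are shifted at least twice as much, 13.4 kcal/mol against 0.4 kcal/mol in the median; whether the harmonic treatment is right in itself, these counts do not say.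

For this pair the rule is off by 0.2 kcal/mol, a miss within the 0.8 kcal/mol that covers eight pairs in ten; the trifluoromethyl member stays the lower member, in electronic energy and in free energy.

How often such an estimate holds was counted on some computed cases of the class; for further cases it may hold less often.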